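The drawn reaction is `C(=O)(C)/[CH:4]=[CH:8]/c1cc(c(OCc2ccccc2)cc1)O.C1[CH:3]=[CH:5][CH:1]=[CH:7]1.c1(Nc2ccccc2)c(=O)c(c1Nc1ccccc1)=O>>c1ccccc1COc1c(cc(cc1)[C@H:8]1[C@H:3]2[CH:5]=[CH:1][C@H:7](C2)[C@@H:4]1C(C)=O)O.c1cccc(Nc2c(c(c2=O)=O)Nc2ccccc2)c1`. This is a Diels-Alder reaction of an unsaturated carbonyl compound with a squaramide beside it.

Which atoms are involved? In the substrate, C4 carries the acetyl group and C8 carries the aryl ring with its hydroxy and benzyloxy groups. In the cyclopentadiene, the methylene carbon links C3 and C7. The diphenylsquaramide stands unchanged on both sides. C8-C3 forms and C4-C7 forms. C4-C8 falls to a single bond, as do C3-C5 and C1-C7, while C5-C1 turns into a double bond.

What should the transition state look like from these structures? The forecaster was shown the drawings, the changing bonds, the method and what was asked, and no number. The forecaster reasoned that the ketone would polarise the alkene, with C8 as the electrophilic end and enolate-like charge building on C4. It expected C8-C3 to be the shorter forming bond. The forecaster thought the two nitrogen-hydrogen groups of the diphenylsquaramide would hold the ketone oxygen and increase this imbalance. The aryl group on C8 should work partly against it, since its conjugation with the alkene would be partly given up and its oxygen donors would weaken the enone as an acceptor. The forecaster concluded that the imbalance should stay moderate.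

What barrier should go with this? The forecaster reasoned from a simple enone with the cyclopentadiene. The aryl group should raise that barrier through lost conjugation and donor character, and the contact with the diphenylsquaramide should lower it by a similar or slightly smaller amount. The forecaster pictured the diene already stacked against the enone and the diphenylsquaramide, so the association energy should not reduce the barrier.

Both geometries and energies rest on a neural network potential, OrbMol v2. The potential stands in for ωB97M-V/def2-TZVPD. Geometries and energies both include a correction from a small network trained on similar steps at the potential's target DFT level. Gas-phase electronic energy is meant, counted from the starting minimum; in that minimum the molecules lie together as one complex.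

How high does the barrier lie? The computed step has a 19.0 kcal/mol barrier. The blind forecast of 16.0 kcal/mol for the barrier turned out 3.0 kcal/mol too low. The barrier counts from one arrangement and conformer of the partners, and a lower one may exist.

And the energy of the step as a whole? Beside that barrier stands a -16.6 kcal/mol reaction energy from one end of the path to the other, where the products stay together as one complex.

How far have the bonds changed at the transition state? The bond orders are Wiberg values, from GFN2-xTB. The two forming bonds show a C8-C3 bond order of 0.37 at the transition state and a C4-C7 bond order of 0.21. The alkene bond of the substrate shows a C4-C8 bond order of 1.39. Around the diene ring the computation returns a C3-C5 bond order of 1.42, a C5-C1 bond order of 1.39 and a C1-C7 bond order of 1.52.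

What are the lengths of the forming bonds? The new bonds of the product appear as C8-C3 measuring 1.57 Å at the product end of the path and C4-C7 measuring 1.58 Å at the path's product end. The optimised saddle-point geometry has C8-C3 of length 2.07 Å at the saddle point. The forecast of 2.08 Å for C8-C3 lay 0.01 Å too long. Its partner bond shows C4-C7 at 2.41 Å at the transition state. The guess of 2.50 Å for C4-C7 turned out 0.09 Å too long. A hydrogen bond that is not drawn joins a hydrogen on nitrogen of the diphenylsquaramide to a carbonyl oxygen (two bonds from C4) at all three points. A hydrogen bond that is not drawn joins another hydrogen on nitrogen of the diphenylsquaramide to a carbonyl oxygen (two bonds from C4) at all three points. The carbonyl group on the alkene lies away from the diene (exo), and the other approach is not told here.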